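At the reactant end of the path, before any bond has started to change, there is a single molecule, `COB(OC)[C:10]1=[CH:3][C@H:11]2[O:4][C:8](=O)[C@:5]1(Cl)[CH:6]=[CH:9]2`. The step as drawn is `COB(OC)[C:10]1=[CH:3][C@H:11]2[O:4][C:8](=O)[C@:5]1(Cl)[CH:6]=[CH:9]2>>O=[C:8]=[O:4].COB(OC)[c:10]1[c:5](Cl)[cH:6][cH:9][cH:11][cH:3]1`. As drawn, from left to right, this step is a retro-Diels-Alder loss of carbon dioxide from the bicyclic adduct of a 2-pyrone and an alkyne.

The reactant is a bicyclic lactone. Its two bridgehead carbons, C5 and C11, are spanned by three bridges of two atoms each. One bridge is the lactone unit: C8 carries the carbonyl oxygen, is bound to C5 and to the ring oxygen O4, and O4 is bound to C11. The second bridge is the double bond between C10 and C3, with C10 bound to C5 and C3 bound to C11. The third is the double bond between C6 and C9, with C6 bound to C5 and C9 bound to C11. Any two of the bridges, with the bridgeheads, make up a six-membered ring, and the ring without the lactone unit holds the six carbons C5, C10, C3, C11, C9 and C6.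

The groups are placed unevenly around the reacting atoms. C5, one end of the first breaking bond, carries a chlorine atom. C10, its neighbour, carries a dimethoxyboryl group, a boron atom with two methoxy groups, attached directly to the ring carbon. C11, at the other bridgehead, carries one hydrogen next to O4, and its neighbours C3 and C9 each carry one hydrogen as well. C6 also carries one hydrogen.

Two bonds break in this step: C5-C8 and C11-O4. These are the bonds that tie the lactone unit to the carbocycle, and no bond forms between atoms that were apart in the reactant. C8 leaves with O4 and the carbonyl oxygen as carbon dioxide, and O4-C8 rises to a double bond. The six carbons stay behind as a benzene ring. C5-C6, C5-C10, C9-C11 and C11-C3 gain double-bond character, while C6-C9 and C10-C3, drawn double in the reactant, become bonds of that ring. In the product the chlorine atom on C5 and the dimethoxyboryl group on C10 stand on neighbouring ring carbons, and C6, C9, C11 and C3 each carry one hydrogen.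

At B3LYP-D3(BJ)/def2-SVP in the gas phase: electronic energies, counted from the minimum at the reactant end of the path; a bond's progress is the share made of its change in Wiberg bond order between the path's two ends. The step has a barrier of 14.0 kcal/mol and a reaction energy of -57.1 kcal/mol. At the saddle point C5-C8 measures 1.81 Å (bond order 0.58) and C11-O4 measures 1.88 Å (bond order 0.47). On the mean the two breaking bonds have come 40% of their way at the saddle point; the 372 steps of its class computed alike show a median of 39%, eight of ten between 36% and 41%: this step lies at the upper edge of that span, within a point of its end. Up to a reaction energy of -53.4 kcal/mol, their median, these steps make up the more downhill half, with saddle points at a median of 39%; the other half at 39%: within a point of each other: in this class the two halves do not part; this step is of the more downhill half. The 167 classes computed alike, cut in three by their median reaction energies: in the most downhill third (-107.9 kcal/mol to -35.0 kcal/mol) the classes' saddle points lie at a median of 26%, in the middle third at 39%, in the third at the uphill end (-7.8 kcal/mol to +38.4 kcal/mol) at 51%; this step's class, at -53.4 kcal/mol, is of the first third; for related steps textbooks know this direction, the more downhill the earlier the saddle point, as the Hammond postulate. Over the steps of this step's class the bond in C5-C8's place is the further along at the saddle point in 0 of every 100, the one in C11-O4's place in 83; in 17 the two are level or no call can be made; for this step no call can be made. Eight of ten or more of the steps of this step's class keep within 3 points of its median; allow for as much on a next step of the class.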